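I read the drawing first. The dipole is `C[C:4]#[N+:8][S-:5]`, a chain of C4, N8 and S5 with formal charges on N8 and S5. The partner is `[CH2:2]=[C:3](C=O)CC`. C3 carries the ethyl group and the aldehyde group. C2 is a bare methylene end. Two bonds must form: C4-C3 and S5-C2. C3-C2 drops to a single bond. C4-N8 is drawn triple on the left and double on the right. The product `CC[C@]1(C=O)CSN=C1C` holds a ring of five atoms.

Now the one change. One member has a methyl group on C4. The other member, `N#CC[C:4]#[N+:8][S-:5]`, has a cyanomethyl group on C4. The varied group stands on an atom that takes a new bond. The partner with the aldehyde is the same in both.

What would that do? The forecaster reasoned that the aldehyde makes the alkene poor in electrons. It judged that the filled orbital of the dipole meeting the empty orbital of the alkene would control the step. It thought the methyl group would raise that filled orbital and stabilize the positive character building on C4. It reasoned that the cyano group would withdraw density through the methylene and lower that orbital. The forecaster expected the methyl member to have the lower barrier. It also guessed a figure for the gap.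

The level is ωB97M-V/def2-TZVP//B3LYP-D3(BJ)/def2-SVP in the gas phase and the energies are given in electronic energy, unless something else is named; a barrier is counted from the separated molecules. The order of the two members: the blind forecast that the methyl member would have the lower barrier does not hold: the barrier in electronic energy above the separated molecules at ωB97M-V/def2-TZVP//B3LYP-D3(BJ)/def2-SVP in the gas phase for the methyl member, 4.2 kcal/mol, is higher than that for the cyanomethyl member, 1.2 kcal/mol. The blind forecast of 1.5 kcal/mol for the gap by which the methyl member would lie below the other, both barriers taken in electronic energy above the separated molecules at ωB97M-V/def2-TZVP//B3LYP-D3(BJ)/def2-SVP in the gas phase, came out 4.5 kcal/mol too large.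

I write the step from one member to the other down plainly. The barrier in electronic energy above the separated molecules at ωB97M-V/def2-TZVP//B3LYP-D3(BJ)/def2-SVP in the gas phase of the methyl member lies 3.0 kcal/mol above that of the cyanomethyl member.

Now I go to the saddle points, one bond at a time. Bond orders are Wiberg bond orders in the IAO basis, at B3LYP-D3(BJ)/def2-SVP. The group stands on C4. The bond to ask about now is C4-C3. The methyl member shows 2.34 Å for C4-C3 and 2.47 Å for S5-C2 at the transition state of the methyl member. The cyanomethyl member shows 2.35 Å for C4-C3 and 2.54 Å for S5-C2 at the transition state of the cyanomethyl member. The two members are about the same in the C4-C3 distance, the mean share of their change in bond order that the two forming bonds have made and the synchronicity, all at the transition state. The transition state is early in both members.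

The other new bond is S5-C2, at the far end of the dipole. I set the two members side by side there. S5-C2 at the transition state of the methyl member, 2.47 Å, is shorter than that bond at the transition state of the cyanomethyl member, 2.54 Å.

Where does the step end? The reaction energy in electronic energy between the separate, relaxed molecules of the two sides at ωB97M-V/def2-TZVP//B3LYP-D3(BJ)/def2-SVP in the gas phase for the methyl member, -45.1 kcal/mol, is higher than that for the cyanomethyl member, -52.5 kcal/mol.

One more look, at the level of the geometry. The barrier in electronic energy above the separated molecules at B3LYP-D3(BJ)/def2-SVP in the gas phase for the methyl member, -0.1 kcal/mol, is higher than that for the cyanomethyl member, -3.3 kcal/mol.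

Does the S5-C2 distance at the transition state go along with the barrier in this pair?

In this pair the lower barrier in electronic energy above the separated molecules at ωB97M-V/def2-TZVP//B3LYP-D3(BJ)/def2-SVP in the gas phase goes with the longer S5-C2 distance at the transition state.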